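Which bonds between the labelled atoms have to be made and broken in `C[CH:3]=[N+:4]=[N-:5].C/[CH:8]=[N:2]/c1ccc(Cl)cc1>>C[C@H:3]1[N:4]=[N:5][N:2](c2ccc(Cl)cc2)[C@@H:8]1C`?

The step drawn here, read from left to right, is a 1,3-dipolar cycloaddition of a diazo compound to an imine.

Two bonds form, C3-C8 and N5-N2, and none breaks. C3-N4 drops to a single bond. C8-N2 drops to a single bond. N4-N5 is drawn as a double bond on both sides of the arrow.

What does each molecule bring? The diazo compound `C[CH:3]=[N+:4]=[N-:5]` is a chain of three heavy atoms, C3, N4 and N5, with a methyl group and one hydrogen on C3. C3 is double-bonded to N4. N4 carries a formal positive charge, and N5, the terminal atom, carries a formal negative charge. The imine `C/[CH:8]=[N:2]/c1ccc(Cl)cc1` has its double bond between C8 and N2. C8 bears a methyl group and one hydrogen. N2 bears a para-chlorophenyl group, with the chlorine opposite the ring carbon attached to N2.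

Which atoms of each molecule are the reacting ends? In the diazo compound they are C3 and N5, the two ends of the chain, with N4 between them. In the imine they are C8 and N2, the two atoms of the double bond. Carbon meets carbon at C3-C8, and nitrogen meets nitrogen at N5-N2.

What is new in the product `C[C@H:3]1[N:4]=[N:5][N:2](c2ccc(Cl)cc2)[C@@H:8]1C`? A five-membered ring now holds C3, N4, N5, N2 and C8. C3 and C8 are stereocentres, each bearing its methyl group and one hydrogen, and N2 bears its aryl group as a ring atom with three single bonds. The formal charges of the diazo compound are gone.

B3LYP-D3(BJ)/def2-SVP, gas phase, for energies, geometries and harmonic frequencies alike; in this class two molecules meet at the saddle point, and both barriers count from the separated molecules.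

Vibrations keep half a quantum each even at absolute zero: the zero-point energy; its change on the way to the saddle point goes into the barrier.

In electronic energy 11.4 kcal/mol, with zero-point energy 13.2 kcal/mol: this reaction's correction comes to +1.8 kcal/mol.

Four in five of 54 counted reactions of the class show a correction from +1.2 kcal/mol to +2.1 kcal/mol, median +1.7 kcal/mol.

A margin of 0.5 kcal/mol around the electronic barrier plus 1.7 kcal/mol took in at least four in five of these reactions: keep it for a further reaction.

This reaction's own sum, 13.1 kcal/mol, misses the computed 13.2 kcal/mol by 0.1 kcal/mol: inside the margin.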